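Which number do I quote as the barrier of this reaction?

Let us begin with the drawing: `COC(=O)[N:2]=[N+:7]=[N-:9].Fc1ccc([C:5]#[CH:3])cc1>>COC(=O)[n:2]1[n:7][n:9][c:5](-c2ccc(F)cc2)[cH:3]1`. N2 of the azide carries a methoxycarbonyl group, and N9 is the terminal nitrogen of the azide chain, with N7 between the two. On the alkyne, C5 carries a phenyl ring with fluorine para to the triple bond, while C3 carries a hydrogen. Two bonds form: N2-C3 and N9-C5. The product is drawn with a five-membered ring of three nitrogens and two carbons. As drawn, from left to right, this step is a 1,3-dipolar cycloaddition of an azide to an alkyne.

So how high is the saddle point between these two ends? And how does that height depend on the kind of energy, the method and the medium that we choose?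

We need a starting convention: unless something else is named, an energy here is an electronic energy at ωB97M-V/def2-TZVP on geometries from B3LYP-D3(BJ)/def2-SVP in the gas phase and a barrier is counted from the separated molecules. On that footing, the saddle point has a barrier of 21.8 kcal/mol in electronic energy above the separated molecules at ωB97M-V/def2-TZVP//B3LYP-D3(BJ)/def2-SVP in the gas phase.

Now let us change the kind of energy, one term at a time. Zero-point energy is the vibrational energy that a molecule retains even in its lowest vibrational state. Its inclusion gives a barrier of 22.3 kcal/mol in electronic energy with zero-point energy above the separated molecules at ωB97M-V/def2-TZVP//B3LYP-D3(BJ)/def2-SVP in the gas phase. Enthalpy is the next term, and the calculation arrives at a barrier of 22.2 kcal/mol in enthalpy above the separated molecules at ωB97M-V/def2-TZVP//B3LYP-D3(BJ)/def2-SVP in the gas phase. Turning to free energy, we reach a barrier of 33.4 kcal/mol in free energy (harmonic, 1 atm) above the separated molecules at ωB97M-V/def2-TZVP//B3LYP-D3(BJ)/def2-SVP in the gas phase. The treatment of the low modes is the next choice, and it brings a barrier of 35.1 kcal/mol in free energy (low modes after Grimme, 1 atm) above the separated molecules at ωB97M-V/def2-TZVP//B3LYP-D3(BJ)/def2-SVP in the gas phase. Then the standard state changes, and the harmonic route gives a barrier of 31.5 kcal/mol in free energy (harmonic, 1 M) above the separated molecules at ωB97M-V/def2-TZVP//B3LYP-D3(BJ)/def2-SVP in the gas phase. The low-mode route under that standard state ends at a barrier of 33.2 kcal/mol in free energy (low modes after Grimme, 1 M) above the separated molecules at ωB97M-V/def2-TZVP//B3LYP-D3(BJ)/def2-SVP in the gas phase.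

What about the method? Keep the geometries and swap only the electronic level. On the geometries optimised at B3LYP-D3(BJ)/def2-SVP, the saddle point's and those of the minima on both sides, the barrier in electronic energy above the separated molecules in the gas phase comes to 15.0 kcal/mol at B3LYP-D3(BJ)/def2-SVP, 19.1 kcal/mol at B3LYP-D3(BJ)/def2-TZVP, 21.9 kcal/mol at M06-2X/6-311+G(d,p) and 21.8 kcal/mol at ωB97M-V/def2-TZVP. Take the geometry's own level as the reference: going from B3LYP-D3(BJ)/def2-SVP to B3LYP-D3(BJ)/def2-TZVP//B3LYP-D3(BJ)/def2-SVP, in electronic energy in the gas phase, raises the barrier, counted from the separated molecules, by 4.1 kcal/mol. In the same comparison, going from B3LYP-D3(BJ)/def2-SVP to M06-2X/6-311+G(d,p)//B3LYP-D3(BJ)/def2-SVP, in electronic energy in the gas phase, raises the barrier, counted from the separated molecules, by 6.9 kcal/mol.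

Last comes the surrounding medium. The barrier, counted from the separated molecules, rises by 2.2 kcal/mol on the way from the gas phase into a conductor-like polarizable continuum model of acetonitrile, at B3LYP-D3(BJ)/def2-SVP, in electronic energy. The barrier, counted from the separated molecules, rises by 1.3 kcal/mol on the way from the gas phase into a conductor-like polarizable continuum model of toluene, at B3LYP-D3(BJ)/def2-SVP, in electronic energy. One further comparison remains. The barrier, counted from the separated molecules, moves by 0.1 kcal/mol on the way from the gas phase into the SMD (solvation model based on density) continuum model of toluene, at B3LYP-D3(BJ)/def2-SVP, in electronic energy: the two values count as about the same.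

Where does the step lead? The path has a reaction energy that comes to -63.5 kcal/mol in electronic energy between the minima at the two ends of the path at B3LYP-D3(BJ)/def2-SVP in the gas phase. The step shows a reaction energy that comes to -63.2 kcal/mol in electronic energy between the minima at the two ends of the path at ωB97M-V/def2-TZVP//B3LYP-D3(BJ)/def2-SVP in the gas phase.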